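`Cl[C:4]1=[C:7](C2CCC2)[C@H:2]2CC[C@@H:1]1[C:6]2=[O:8]`

A chlorine sits on C4 and a cyclobutyl group on C7, the two ends of the ring double bond in the ketone `[O:8]=[C:6]1[C@H:1]2CC[C@@H:2]1[C:7](C1CCC1)=[C:4]2Cl`. C4 is joined to C1 and C7 is joined to C2, and the carbonyl carbon C6 spans C1 and C2. The skeleton is a six-membered ring with a one-carbon bridge across it. The whole step as drawn is `Cl[C:4]1=[C:7](C2CCC2)[C@H:2]2CC[C@@H:1]1[C:6]2=[O:8]>>[O+:8]#[C-:6].Cl[C:4]1=[CH:1]CC[CH:2]=[C:7]1C1CCC1`.

The step drawn here, read from left to right, is a cheletropic loss of carbon monoxide from a cyclic ketone to a diene.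

C1-C6 and C2-C6 break, so C6 leaves with O8. C1-C4 and C7-C2 each rise to a double bond, C6-O8 rises to a triple bond, and C4-C7 drops to a single bond.

The forecaster pictured the angle at C6 as squeezed by the one-atom bridge. It reasoned that relief of that squeeze, the strong triple bond of carbon monoxide and the new conjugation would make the step clearly downhill in electronic energy. The forecaster judged that the chlorine and the cyclobutyl group would change the numbers only slightly. It pictured an early transition state and expected a barrier under those of ordinary retro-cycloadditions.

Now to the energies. What follows is electronic energy at ωB97M-V/def2-TZVP on geometries from B3LYP-D3(BJ)/def2-SVP in the gas phase wherever nothing else is named, with each barrier counted from the reactant at its lowest located minimum. The climb from the ketone comes to a barrier of 38.8 kcal/mol in electronic energy above the reactant at its lowest located minimum at ωB97M-V/def2-TZVP//B3LYP-D3(BJ)/def2-SVP in the gas phase. The blind forecast of 18.0 kcal/mol for the barrier in electronic energy above the reactant at its lowest located minimum at ωB97M-V/def2-TZVP//B3LYP-D3(BJ)/def2-SVP in the gas phase lies 20.8 kcal/mol under the calculated value.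

Adding the zero-point term leaves a barrier of 36.2 kcal/mol in electronic energy with zero-point energy above the reactant at its lowest located minimum at ωB97M-V/def2-TZVP//B3LYP-D3(BJ)/def2-SVP in the gas phase. The enthalpy of activation is the heat that must go in, at constant pressure, to take a mole of reactant up to the saddle point. Here the step costs a barrier of 36.6 kcal/mol in enthalpy above the reactant at its lowest located minimum at ωB97M-V/def2-TZVP//B3LYP-D3(BJ)/def2-SVP in the gas phase. Moving on to free energy brings a barrier of 35.6 kcal/mol in free energy (harmonic, 1 atm) above the reactant at its lowest located minimum at ωB97M-V/def2-TZVP//B3LYP-D3(BJ)/def2-SVP in the gas phase. The Grimme treatment of the low modes gives a barrier of 35.8 kcal/mol in free energy (low modes after Grimme, 1 atm) above the reactant at its lowest located minimum at ωB97M-V/def2-TZVP//B3LYP-D3(BJ)/def2-SVP in the gas phase. With the standard state changed, the harmonic treatment gives a barrier of 35.6 kcal/mol in free energy (harmonic, 1 M) above the reactant at its lowest located minimum at ωB97M-V/def2-TZVP//B3LYP-D3(BJ)/def2-SVP in the gas phase. The Grimme treatment, on that same standard state, gives a barrier of 35.8 kcal/mol in free energy (low modes after Grimme, 1 M) above the reactant at its lowest located minimum at ωB97M-V/def2-TZVP//B3LYP-D3(BJ)/def2-SVP in the gas phase.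

Next, leave the atoms where they are and change the method: keeping the structures of the saddle point and of the minima on both sides as B3LYP-D3(BJ)/def2-SVP gave them, the barrier in electronic energy above the reactant at its lowest located minimum in the gas phase is 35.4 kcal/mol at B3LYP-D3(BJ)/def2-SVP, 32.9 kcal/mol at B3LYP-D3(BJ)/def2-TZVP, 42.2 kcal/mol at PBE0-D3(BJ)/def2-SVP, 43.4 kcal/mol at ωB97X-D/def2-SVP and 38.8 kcal/mol at ωB97M-V/def2-TZVP. Taking the comparisons one at a time, set against B3LYP-D3(BJ)/def2-SVP, B3LYP-D3(BJ)/def2-TZVP//B3LYP-D3(BJ)/def2-SVP lowers the barrier, counted from the reactant at its lowest located minimum, by 2.5 kcal/mol, both in electronic energy in the gas phase. For the second method, set against B3LYP-D3(BJ)/def2-SVP, PBE0-D3(BJ)/def2-SVP//B3LYP-D3(BJ)/def2-SVP raises the barrier, counted from the reactant at its lowest located minimum, by 6.8 kcal/mol, both in electronic energy in the gas phase. For the third, set against B3LYP-D3(BJ)/def2-SVP, ωB97X-D/def2-SVP//B3LYP-D3(BJ)/def2-SVP raises the barrier, counted from the reactant at its lowest located minimum, by 8.0 kcal/mol, both in electronic energy in the gas phase.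

That leaves where the step ends up. The step shows a reaction energy of 7.0 kcal/mol in electronic energy between the minima at the two ends of the path at B3LYP-D3(BJ)/def2-SVP in the gas phase. It also shows a reaction energy of 5.2 kcal/mol in electronic energy between the minima at the two ends of the path at ωB97M-V/def2-TZVP//B3LYP-D3(BJ)/def2-SVP in the gas phase. It ends with a reaction energy of 8.7 kcal/mol in electronic energy between the separate, relaxed molecules of the two sides at ωB97M-V/def2-TZVP//B3LYP-D3(BJ)/def2-SVP in the gas phase. The blind forecast of -20.0 kcal/mol for the reaction energy in electronic energy between the separate, relaxed molecules of the two sides at ωB97M-V/def2-TZVP//B3LYP-D3(BJ)/def2-SVP in the gas phase lies 28.7 kcal/mol under the calculated value.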